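`C[B:8](C)[O:3][C:1](c1ccc(Cl)cc1)=[CH2:9].[CH2:2]=[O:6]`

Two methyl groups sit on boron B8 and a para-chlorophenyl ring sits on C1 in the step as drawn: `C[B:8](C)[O:3][C:1](c1ccc(Cl)cc1)=[CH2:9].[CH2:2]=[O:6]>>C[B:8](C)[O:6][CH2:2][CH2:9][C:1](c1ccc(Cl)cc1)=[O:3]`. The step drawn here, read from left to right, is an aldol addition of a boron enolate to an aldehyde over a ring of six in which boron passes from the enolate's oxygen to the aldehyde's.

On the left stand two molecules. The enolate `[CH2:9]=[C:1]([O:3][B:8](C)C)c1ccc(Cl)cc1` has three groups on C1: the chlorophenyl ring, O3 by a single bond and C9 by a double bond. C9 is a bare methylene end, with two hydrogens and C1 as its only other neighbour. O3 links C1 to B8, and B8 has three neighbours, O3 and the two methyl carbons, with no formal charge anywhere in the molecule. The aldehyde `[CH2:2]=[O:6]` is formaldehyde: C2 carries two hydrogens and a double bond to O6, and no carbon group at all.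

On the right stands one molecule, `C[B:8](C)[O:6][CH2:2][CH2:9][C:1](=[O:3])c1ccc(Cl)cc1`. Its open chain runs from B8 through O6, C2 and C9 to C1, and C1 is now a ketone carbon, bonded to the chlorophenyl ring and O3. Two bonds are new on the product side: C9-C2, which joins the two carbon skeletons, and B8-O6. One bond is gone: O3-B8. The drawn orders change along the same chain of atoms. C1-O3 rises to a double bond. C9-C1 drops to a single bond. O6-C2 drops to a single bond. O6 now has C2 and B8 as its neighbours, and O3 has C1 alone.

Both levels are run on one set of geometries, from B3LYP-D3(BJ)/def2-SVP; all energies are electronic energies in the gas phase; a reaction energy is the difference between the separate, relaxed molecules of the two sides. From M06-2X/def2-TZVP to ωB97M-V/def2-TZVP this step's reaction energy goes from -35.0 kcal/mol to -35.2 kcal/mol: the reaction energy shifts by -0.2 kcal/mol. In this class, with 54 steps counted, shifts run from -1.0 kcal/mol to -0.2 kcal/mol in eight cases of ten, with a median of -0.7 kcal/mol; this step, one of those counted, lies at the upper end of that span. As to a further step of the class, take 0.7 kcal/mol off its reaction energy at M06-2X/def2-TZVP to estimate the one at ωB97M-V/def2-TZVP, with a margin of 0.5 kcal/mol, that span's farthest reach from its median; it is the shift's spread that the margin measures: how near either level comes to the true value is another matter. Worked on this step, -35.0 kcal/mol less 0.7 kcal/mol makes -35.7 kcal/mol; the calculation at ωB97M-V/def2-TZVP has -35.2 kcal/mol; the difference, 0.5 kcal/mol, is inside the margin.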